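Before I trust any number I look at what sits on the reacting atoms. In the nitrone `CC[N+:1](=[CH2:9])[O-:5]`, N1 carries an ethyl group and the formal positive charge, O5 is bonded to N1 alone and carries the formal negative charge, and C9 is a methylene end, double-bonded to N1. In the alkene `C[C:2](C1OCCO1)=[CH2:4]`, C4 is the methylene end and C2 is the other alkene carbon, carrying a methyl group and a ring joined through the carbon that lies between its two oxygens. That ring has five atoms. So C2 has no hydrogen on it, and C4 has two.

The step as drawn, with the same labels: `CC[N+:1](=[CH2:9])[O-:5].C[C:2](C1OCCO1)=[CH2:4]>>CC[N:1]1[CH2:9][CH2:4][C@@:2](C)(C2OCCO2)[O:5]1`. The step drawn here, read from left to right, is a 1,3-dipolar cycloaddition of a nitrone to an alkene. Reading the two sides against each other, two bonds form, C9-C4 and O5-C2, and they close a ring made of N1, C9, C4, C2 and O5. C9-N1 drops to a single bond, and so does C4-C2. N1-O5 is drawn as a single bond on both sides. In the product `CC[N:1]1[CH2:9][CH2:4][C@@:2](C)(C2OCCO2)[O:5]1` the formal charges are gone, and C2 now holds O5, C4, the methyl group and the ring with the two oxygens. The path in this calculation is the exo one.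

Two conventions before any energy. Unless the sentence names something else, read every energy as electronic energy at B3LYP-D3(BJ)/def2-SVP in the gas phase and every barrier as measured from the complex of the two partners. Bond orders are Wiberg bond orders in the IAO basis.

Where does the transition state lie? The transition state lies at 49% of the stretch of the path in which the bonds change. For someone planning this ring, the atoms to watch there are C9, C4, O5 and C2. At 49% of the stretch of the path in which the bonds change, the electronic energy at B3LYP-D3(BJ)/def2-SVP in the gas phase is 12.8 kcal/mol above the complex of the two partners, with C9-C4 at 2.14 Å (bond order 0.41), O5-C2 at 2.17 Å (0.30).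

How high is that climb? The calculation gives a barrier that comes to 12.8 kcal/mol above the complex of the two partners, in electronic energy at B3LYP-D3(BJ)/def2-SVP in the gas phase. Beside it stands a barrier that comes to 16.5 kcal/mol above the complex of the two partners, in electronic energy at ωB97M-V/def2-TZVP//B3LYP-D3(BJ)/def2-SVP in the gas phase.

Is this transition state early or late? Early or late is judged here by the bond orders: on average the two forming bonds have come 37% of their way at the transition state (early under 40%, late over 60%), which makes it early; the place on the way, in per cent of the stretch, is a second measure. The path runs in one stage.

Past the saddle point I stay with the same four atoms, C9, C4, O5 and C2. At 96% of the stretch of the path in which the bonds change, the electronic energy at B3LYP-D3(BJ)/def2-SVP in the gas phase is 15.5 kcal/mol below the complex of the two partners, with C9-C4 at 1.57 Å (bond order 0.96), O5-C2 at 1.64 Å (0.81). The path goes on beyond the point at 96% of that stretch: the energy there is still 9.9 kcal/mol above the minimum at the product end of the path. The step carries a -25.4 kcal/mol reaction energy between the minima at the two ends of the path, in electronic energy at B3LYP-D3(BJ)/def2-SVP in the gas phase.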